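Which bonds have to be made and which have to be broken? You read that off the labels in this reaction: `CCO[C:6]1=[CH:2][C@@H:4]2O[C@H:7]1[CH:8]=[CH:1]2>>CCO[C:6]#[CH:2].o1[cH:4][cH:1][cH:8][cH:7]1`. The step drawn here, read from left to right, is a retro-Diels-Alder loss of an alkyne from a 7-oxanorbornadiene to a furan.

Start with the breaking. C4-C2 and C7-C6 are the two bonds that are lost. Is there a new bond between atoms that stand unbonded in the reactant? There is none: every other change is a change of order between neighbours.

What is the reactant, then? It is a bicycle. Its six-membered carbon ring runs C4, C2, C6, C7, C8, C1, and a single oxygen bridges C4 and C7. That makes C4 and C7 the bridgeheads, each bearing one hydrogen. Two carbon bridges join them: C2 with C6, and C1 with C8, each pair linked by a double bond. The bridging oxygen also closes two five-membered rings, one through C2 and C6, the other through C1 and C8.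

What sits at the reacting atoms? C6 bears the ethoxy group, bound through its oxygen, and has no hydrogen. C2, C1 and C8 bear one hydrogen each. The ethoxy group is the one substituent on the whole skeleton.

Where does this leave the products? One molecule becomes two. C6 and C2 leave as the alkyne, with a triple bond between them, the ethoxy group on C6 and the hydrogen on C2. The furan keeps the five-membered ring of C4, C1, C8, C7 and the oxygen: C4-C1 and C8-C7 rise to double bonds, and C1-C8 drops to a single bond.

Counted from the reactant at its lowest located minimum: electronic energies, gas phase, geometries from B3LYP-D3(BJ)/def2-SVP throughout. At B3LYP/def2-SVP this step's barrier is 42.8 kcal/mol, at B3LYP-D3(BJ)/def2-SVP 42.5 kcal/mol: a move by -0.3 kcal/mol. The class's own record, 153 steps computed alike: a median move of -0.1 kcal/mol, eight of ten from -0.5 kcal/mol to +0.7 kcal/mol: this step lies inside that span. The class's median move, -0.1 kcal/mol, is small: what counts on a next step of this class computed alike is the allowance: the barrier at B3LYP/def2-SVP with the median added came within 0.8 kcal/mol of the barrier at B3LYP-D3(BJ)/def2-SVP in eight of ten or more of these steps. For this step the sum is 42.7 kcal/mol and the barrier at B3LYP-D3(BJ)/def2-SVP 42.5 kcal/mol: 0.2 kcal/mol apart, within the allowance.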